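`CC[C@@:1]1(C=O)[CH2:7][C:5](=O)[O:4]1`

Two groups sit on the ring carbon C1 as drawn, an ethyl group and an aldehyde group, and across the ring C5 carries a carbonyl oxygen: `CC[C@@:1]1(C=O)[CH2:7][C:5](=O)[O:4]1>>CC[C:1](C=O)=[CH2:7].O=[C:5]=[O:4]`.

As drawn, from left to right, this step is a loss of carbon dioxide from a beta-lactone ([2+2] cycloreversion to an alkene).

The reactant `CC[C@@:1]1(C=O)[CH2:7][C:5](=O)[O:4]1` has a four-membered ring of C1, C7, C5 and O4. C1 bears no hydrogen: its four bonds run to the ethyl group, the aldehyde carbon, C7 and O4, and it is a stereocentre as drawn. C7 is a methylene carbon with two hydrogens, placed between C1 and C5. C5 is the carbon of the ring's ester group: it holds the unlabelled carbonyl oxygen by a double bond and is joined to C7 and O4 by single bonds. O4 is the ring oxygen, singly bonded to C1 and C5.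

All four ring bonds change in this step. C7-C5 breaks, and C1-O4 breaks; these two stand on opposite edges of the ring, and the ring opens into two fragments, one with C1 and C7, the other with C5 and O4. C7-C1 rises to a double bond, and O4-C5 rises to a double bond. The product `[CH2:7]=[C:1](C=O)CC` has a new carbon-carbon double bond, with C7 as its methylene end, and C1 now bears the ethyl group, the aldehyde group and this double bond. The other product, `O=[C:5]=[O:4]`, has C5 between two doubly bonded oxygens, O4 and the former carbonyl oxygen. The new carbon-carbon double bond stands one single bond away from the carbon-oxygen double bond of the aldehyde group.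

Counted from the reactant at its lowest located minimum; in this class one molecule passes through the saddle point; all at B3LYP-D3(BJ)/def2-SVP in the gas phase, the geometries and harmonic frequencies too. The energy that vibrations keep at absolute zero, the zero-point energy, differs between starting point and saddle point: that difference is added. This reaction's barrier: 35.3 kcal/mol in electronic energy, 33.0 kcal/mol with zero-point energy; the correction is -2.3 kcal/mol. Four in five of 170 counted reactions of the class show a correction from -2.8 kcal/mol to -2.0 kcal/mol, median -2.4 kcal/mol. Among these reactions a correction of -2.4 kcal/mol brought the electronic barrier to the one with zero-point energy, within a margin of 0.4 kcal/mol, in at least four cases in five. 35.3 kcal/mol less 2.4 kcal/mol leaves 32.9 kcal/mol; computed: 33.0 kcal/mol; the gap, 0.1 kcal/mol, lies inside the margin.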